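The question: follow `C/[N+:8]([O-:9])=[CH:5]/c1ccc(F)cc1.CS[C:7]#[C:1]C>>CS[C:7]1=[C:1](C)[O:9][N:8](C)[C@@H:5]1c1ccc(F)cc1` from its two partners to the ring, and say where the transition state lies and how high it stands.

Two bonds have to be made, C5-C7 and O9-C1, and no bond has to be broken outright. As drawn, from left to right, this step is a 1,3-dipolar cycloaddition of a nitrone to an alkyne.

In `C/[N+:8]([O-:9])=[CH:5]/c1ccc(F)cc1`, C5 is double-bonded to N8 and carries the para-fluorophenyl group; N8 carries a methyl group and O9, with a formal positive charge on N8 and a formal negative charge on O9. In `CS[C:7]#[C:1]C`, C7 and C1 are joined by a triple bond, with the methylthio group on C7 and a methyl group on C1. The labels in the drawn product `CS[C:7]1=[C:1](C)[O:9][N:8](C)[C@@H:5]1c1ccc(F)cc1` say which atoms meet: C5 meets C7, and O9 meets C1. That gives a five-membered ring running through C5, N8, O9, C1 and C7. The nitrone contributes three ring atoms, C5, N8 and O9, and `C[C:1]#[C:7]SC` contributes two, C7 and C1.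

In that ring C5-N8 drops to a single bond. C7-C1, a triple bond in the alkyne, is a double bond there, with the methylthio group still at C7 and the methyl group still at C1. N8 carries no formal charge in the ring, and neither does O9. The carbon bearing the aryl group, C5, is a stereocentre as drawn, with one hydrogen on it.

For the bonds, the bond orders are of Wiberg's kind, in the IAO basis and the charges are IAO charges. For the energies, unless something else is named, barriers are counted from the complex of the two partners and given in electronic energy, in the gas phase, at B3LYP-D3(BJ)/def2-SVP.

The atoms to watch on the way are C5 and C7, and O9 and C1, the two pairs that the new bonds join. The point at 26% of the stretch of the path in which the bonds change has an electronic energy at B3LYP-D3(BJ)/def2-SVP in the gas phase of 16.3 kcal/mol above the complex of the two partners, with 2.40 Å for C5-C7 (bond order 0.17), 2.18 Å for O9-C1 (0.21).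

Where does the transition state lie on this path? 38% of the stretch of the path in which the bonds change lies before the transition state. At the transition state the two forming bonds stand, on average, at 32% of their change in bond order; under 40% counts as early and over 60% as late, so it is early; the per cent of the stretch measures something else, the place on the way. Along the path the bonds change in one stage.

How high does the transition state stand? The calculation gives an 18.0 kcal/mol barrier above the complex of the two partners, in electronic energy at B3LYP-D3(BJ)/def2-SVP in the gas phase. Beside it stands a 20.1 kcal/mol barrier above the complex of the two partners, in electronic energy at ωB97M-V/def2-TZVP//B3LYP-D3(BJ)/def2-SVP in the gas phase.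

Now C5 and C7, and O9 and C1, once more. The point at 100% of the stretch of the path in which the bonds change has an electronic energy at B3LYP-D3(BJ)/def2-SVP in the gas phase of 24.4 kcal/mol below the complex of the two partners, with 1.55 Å for C5-C7 (bond order 0.94), 1.40 Å for O9-C1 (0.99). The point at 100% of that stretch is not the path's end: its energy stands 13.9 kcal/mol above the minimum at the product end of the path. The step as drawn has a -38.3 kcal/mol reaction energy between the minima at the two ends of the path, in electronic energy at B3LYP-D3(BJ)/def2-SVP in the gas phase.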